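`Br[C:8]#[N+:4][O-:7].CC(C)(C)[C:3](c1ncco1)=[S:6]`

Bromine sits on C8 of the nitrile oxide `Br[C:8]#[N+:4][O-:7]`, where C8 is triply bonded to N4, N4 carries a formal positive charge and the terminal O7 a formal negative charge. The partner is the thioketone `CC(C)(C)[C:3](c1ncco1)=[S:6]`, in which C3 is doubly bonded to S6. Two groups stand on C3: a tert-butyl group and an oxazole ring of five atoms, attached through the ring carbon that lies between the ring nitrogen and the ring oxygen. The chain of C8, N4 and O7 offers two ends, and the unit of C3 and S6 offers two atoms to meet them. The bond C8-S6 forms between the carbon that bears bromine and the sulfur, and the bond O7-C3 forms between the terminal oxygen and the thiocarbonyl carbon. In the same step C8-N4 drops to a double bond and S6-C3 drops to a single bond. As drawn, no atom leaves and no bond breaks, and both formal charges disappear. The product `CC(C)(C)[C@@:3]1(c2ncco2)[O:7][N:4]=[C:8](Br)[S:6]1` contains a new ring of five atoms, closed through the two new bonds. In this ring C3 now bears O7 and S6, while C8 bears bromine and S6 and is doubly bonded to N4.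

34 reactions that we have computed ourselves make up a card (the numbers of one class's reactions, counted together) of this reaction's class: each is, as drawn, a 1,3-dipolar cycloaddition of a nitrile oxide to a thiocarbonyl group; these reactions all pair a nitrile oxide with a thioaldehyde whose thioformyl group stands on a saturated carbon or an aromatic ring, or a thioketone; they have 11 to 21 non-hydrogen atoms in all. All energies here are electronic, at ωB97M-V/def2-TZVP//B3LYP-D3(BJ)/def2-SVP in the gas phase, and a barrier is measured from the separated molecules. On the card the middle eight tenths of the barriers run from 1.7 kcal/mol to 5.5 kcal/mol, around a median of 3.5 kcal/mol. For a member left out, the estimate by the others' median lies 1.2 kcal/mol from its calculated barrier on the mean; it comes within two kcal/mol for 79% of the members. For this reaction the estimate, the median of the other members, is 3.6 kcal/mol. This reaction's calculated barrier is 2.3 kcal/mol. This barrier lies inside the span in which eight of ten of the card's barriers lie. The estimate came out 1.3 kcal/mol too high, a miss about as large as the card's mean error of 1.2 kcal/mol. At the saddle point, C8-S6 spans 2.35 Å to 2.49 Å over the card's middle eight tenths, is estimated at 2.43 Å and calculated at 2.43 Å; O7-C3 spans 2.34 Å to 2.57 Å over the card's middle eight tenths, is estimated at 2.47 Å and calculated at 2.59 Å.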